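Which groups sit on or next to the reacting atoms can be read from the drawing: `O[C:3](O)=[O:2].N/[CH:9]=[CH:5]\O>>N[C@@H:9]1[O:2][C:3](O)(O)[C@@H:5]1O`. What changes in this step is this: a carbon-carbon bond forms, a carbon-oxygen bond forms, a carbon-carbon double bond becomes a single bond and a carbon-oxygen double bond becomes a single bond; the class of this step holds steps that start from two molecules, taken from a public data set and computed anew, that share one pattern of such changes with it. The class takes in which changing bonds share an atom and leaves out all else in a structure; in size the members go up to 10 non-hydrogen atoms.

What does each molecule bring to the reacting atoms? The first molecule is carbonic acid, whose central carbon C3 carries two hydroxyl groups and a double bond to O2. The second is a two-carbon alkene with a double bond between C5 and C9. C9 carries an amino group and one hydrogen, and C5 carries a hydroxyl group and one hydrogen.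

Which bonds change, and between which atoms? The carbon of the acid joins the hydroxyl-bearing carbon of the alkene: C3-C5 forms. The carbonyl oxygen joins the amino-bearing carbon: O2-C9 forms. In the same step, C5-C9 drops to a single bond and C3-O2 drops to a single bond. At the saddle point, C3, O2, C9 and C5 form a ring of four atoms.

What is new in the product? It has a ring of three carbons and one oxygen, closed by the two new bonds. C3 is now a saturated ring carbon with two hydroxyl groups, O2 is the ring oxygen, and C5 and C9 are ring carbons bearing the hydroxyl group and the amino group.

In this class two molecules meet at the saddle point; its barriers here are measured from the separated molecules, at B3LYP-D3(BJ)/def2-SVP, gas phase, on that level's own geometries and harmonic frequencies. The energy that vibrations keep at absolute zero, the zero-point energy, differs between starting point and saddle point: that difference is added to the electronic barrier. The electronic barrier of this step, 30.3 kcal/mol, becomes 30.6 kcal/mol with zero-point energy: the correction amounts to +0.3 kcal/mol. +1.0 kcal/mol is the median correction over 181 of the class's steps, and +0.1 kcal/mol to +2.0 kcal/mol holds four in five of them; the step told here lies inside that range. Adding 1.0 kcal/mol to the electronic barrier of each of these steps gave the one with zero-point energy to within 1.0 kcal/mol in at least four cases in five: the margin to keep. Here: 31.3 kcal/mol by the sum, 30.6 kcal/mol by the calculation: 0.7 kcal/mol apart, inside the margin.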